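Which of all these numbers is the barrier of this step?

Let us start from the structures. In `CC(C)[C:5]#[N+:6][O-:8].CCN(C)[C:2]#[N:3]>>CCN(C)[c:2]1[o:8][n:6][c:5](C(C)C)[n:3]1`, two bonds have to be made: C5-N3 and O8-C2. C5-N6 and N3-C2 are drawn as triple bonds in the reactants and as ring bonds in the product, and no bond is broken outright. The product holds a ring of five atoms. As drawn, from left to right, this step is a 1,3-dipolar cycloaddition of a nitrile oxide to a cyano group.

That leaves three things open. How high is the saddle point above the starting molecules? Does its height change with the kind of energy? And from which zero is it counted?

We need a convention first: the level is ωB97M-V/def2-TZVP//B3LYP-D3(BJ)/def2-SVP in the gas phase, the energies are given in electronic energy and a barrier is counted from the separated molecules, unless something else is named. The calculation gives this step a 10.4 kcal/mol barrier above the separated molecules, in electronic energy at ωB97M-V/def2-TZVP//B3LYP-D3(BJ)/def2-SVP in the gas phase. Bring in zero-point energy, and the step has an 11.1 kcal/mol barrier above the separated molecules, in electronic energy with zero-point energy at ωB97M-V/def2-TZVP//B3LYP-D3(BJ)/def2-SVP in the gas phase.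

The enthalpy of activation is the heat content of the transition state minus that of the starting point, with zero-point and thermal energy included. In enthalpy, the step carries a 10.7 kcal/mol barrier above the separated molecules, in enthalpy at ωB97M-V/def2-TZVP//B3LYP-D3(BJ)/def2-SVP in the gas phase.

Free energy comes next, and the harmonic treatment yields a 23.5 kcal/mol barrier above the separated molecules, in free energy (harmonic, 1 atm) at ωB97M-V/def2-TZVP//B3LYP-D3(BJ)/def2-SVP in the gas phase. At the molar standard state, the same treatment yields a 21.6 kcal/mol barrier above the separated molecules, in free energy (harmonic, 1 M) at ωB97M-V/def2-TZVP//B3LYP-D3(BJ)/def2-SVP in the gas phase. With the low modes treated after Grimme, the step has a 24.5 kcal/mol barrier above the separated molecules, in free energy (low modes after Grimme, 1 atm) at ωB97M-V/def2-TZVP//B3LYP-D3(BJ)/def2-SVP in the gas phase, and at the molar standard state it has a 22.6 kcal/mol barrier above the separated molecules, in free energy (low modes after Grimme, 1 M) at ωB97M-V/def2-TZVP//B3LYP-D3(BJ)/def2-SVP in the gas phase.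

Up to here, every count has begun at the separated molecules. The two partners can also meet in a complex, and that complex is a starting point of its own. How high is the saddle point from there? Counted that way, the step has an 18.2 kcal/mol barrier above the complex of the two partners, in electronic energy at ωB97M-V/def2-TZVP//B3LYP-D3(BJ)/def2-SVP in the gas phase. In free energy, the same complex gives a 21.0 kcal/mol barrier above the complex of the two partners, in free energy (harmonic, 1 atm) at ωB97M-V/def2-TZVP//B3LYP-D3(BJ)/def2-SVP in the gas phase.

How far apart do the two zeros lie? Counted from the complex of the two partners the barrier in electronic energy at B3LYP-D3(BJ)/def2-SVP in the gas phase is 10.1 kcal/mol higher than counted from the separated molecules. Keep basis-set superposition in mind: with a double-zeta basis, partners that sit close use each other's basis functions, so the complex and the saddle point both come out a few kcal/mol too low relative to the separated molecules.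

What remains is where the step leads. The step has a reaction energy of -55.5 kcal/mol between the minima at the two ends of the path, in electronic energy at B3LYP-D3(BJ)/def2-SVP in the gas phase. The step shows a reaction energy of -61.5 kcal/mol between the minima at the two ends of the path, in electronic energy at ωB97M-V/def2-TZVP//B3LYP-D3(BJ)/def2-SVP in the gas phase.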